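In `CC[N:2]=[N+:7]=[N-:5].C1COC(C[C:6]#[CH:1])O1>>CC[n:2]1[n:7][n:5][cH:1][c:6]1CC1OCCO1` the bonds to make are N2-C6 and N5-C1. As drawn, from left to right, this step is a 1,3-dipolar cycloaddition of an azide to an alkyne. The left side holds two molecules. One is ethyl azide: an ethyl group on N2, then the chain N2, N7, N5, drawn with two double bonds, a formal plus charge on N7 and a formal minus charge on N5. The other is a terminal alkyne: C1 carries one hydrogen and is triple-bonded to C6, and C6 carries a methylene group. That methylene leads to a five-membered ring of three carbons and two oxygens, a dioxolane, joined through the carbon that stands between the two oxygens. The right side holds one molecule, a triazole with a five-membered aromatic ring. Its ring runs N2, N7, N5, C1, C6 and closes back on N2. The new bond N2-C6 places the ethyl-bearing nitrogen next to the carbon with the methylene, and the new bond N5-C1 joins the end nitrogen of the azide to the carbon with the hydrogen. No atom loses a partner in the drawing. On the right side, the links N2-N7, N7-N5 and C6-C1 are drawn as aromatic ring bonds. The product drawing carries no formal charges. Reaction energies are differences between the separate, relaxed molecules of the two sides; one set of geometries, optimised at B3LYP-D3(BJ)/def2-SVP, serves both levels; the energies are electronic, in the gas phase. At M06-2X/def2-TZVP this step's reaction energy is -74.7 kcal/mol; at ωB97M-V/def2-TZVP it is -78.3 kcal/mol: a shift of -3.6 kcal/mol. For this class (427 counted steps), the median shift is -3.5 kcal/mol and eight of ten fall between -4.5 kcal/mol and -3.1 kcal/mol; this step is among those counted and lies inside that span. Given a further step of the class, the estimate of the reaction energy at ωB97M-V/def2-TZVP is the value at M06-2X/def2-TZVP less 3.5 kcal/mol, usually to within 1.0 kcal/mol, as far as that span reaches from the median; it is the shift's spread that the margin measures: how near either level comes to the true value is another matter. For this step the rule yields -74.7 kcal/mol less 3.5 kcal/mol, that is -78.2 kcal/mol, where ωB97M-V/def2-TZVP gives -78.3 kcal/mol, a gap of 0.1 kcal/mol, inside the margin.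

How often such an estimate holds was counted on some computed cases of the class; for further cases it may hold less often.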